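Two bonds have to break in `CC(=O)OC[C:4]1=[CH:9][C@@H:6](C)[N:5]=[N:3][CH2:7]1>>CC(=O)OC[C:4](/[CH:9]=[CH:6]/C)=[CH2:7].[N:5]#[N:3]`: C6-N5 and C7-N3. The remaining changes are changes of order. C6-C9 rises to a double bond and C4-C7 rises to a double bond, while C9-C4 drops to a single bond. N3-N5, drawn as a double bond in the ring, ends as the triple bond of dinitrogen. The ring of the reactant holds six atoms, and its two nitrogens stand next to each other. C4 carries the side chain with the ester group, and C6 carries a methyl group.

The step drawn here, read from left to right, is a retro-Diels-Alder loss of dinitrogen from a 3,6-dihydropyridazine to a diene.

How high is the saddle point between these structures? Does that height change from one kind of energy to the next? And from which point on the path is it counted?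

The level is ωB97M-V/def2-TZVP//B3LYP-D3(BJ)/def2-SVP in the gas phase and the energies are given in electronic energy, unless something else is named; a barrier is counted from the reactant at its lowest located minimum. The climb to the saddle point comes out as a 12.2 kcal/mol barrier in electronic energy above the reactant at its lowest located minimum at ωB97M-V/def2-TZVP//B3LYP-D3(BJ)/def2-SVP in the gas phase.

Zero-point energy is the next kind to bring in. The calculation places the saddle point at a 10.5 kcal/mol barrier in electronic energy with zero-point energy above the reactant at its lowest located minimum at ωB97M-V/def2-TZVP//B3LYP-D3(BJ)/def2-SVP in the gas phase. One kind of energy further on, the step has a 10.7 kcal/mol barrier in enthalpy above the reactant at its lowest located minimum at ωB97M-V/def2-TZVP//B3LYP-D3(BJ)/def2-SVP in the gas phase.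

The free energy of activation is the difference in Gibbs free energy between the transition state and the reactant, at a stated temperature and standard state. The step shows a 10.5 kcal/mol barrier in free energy (harmonic, 1 atm) above the reactant at its lowest located minimum at ωB97M-V/def2-TZVP//B3LYP-D3(BJ)/def2-SVP in the gas phase. The treatment of the low modes is the next thing to vary. The saddle point then stands at a 10.4 kcal/mol barrier in free energy (low modes after Grimme, 1 atm) above the reactant at its lowest located minimum at ωB97M-V/def2-TZVP//B3LYP-D3(BJ)/def2-SVP in the gas phase. The standard state remains. Two values result: a 10.5 kcal/mol barrier in free energy (harmonic, 1 M) above the reactant at its lowest located minimum at ωB97M-V/def2-TZVP//B3LYP-D3(BJ)/def2-SVP in the gas phase, and a 10.4 kcal/mol barrier in free energy (low modes after Grimme, 1 M) above the reactant at its lowest located minimum at ωB97M-V/def2-TZVP//B3LYP-D3(BJ)/def2-SVP in the gas phase.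

A single molecule stands on the left of the arrow, and the starting point of the count is a point on its path. One other start remains. For this start the step has a 12.2 kcal/mol barrier in electronic energy above the minimum at the reactant end of the path at ωB97M-V/def2-TZVP//B3LYP-D3(BJ)/def2-SVP in the gas phase.

Where does the step lead? Its products are `C=C(/C=C/C)COC(C)=O` and `N#N`. One figure for the whole step is a reaction energy of -32.7 kcal/mol in electronic energy between the minima at the two ends of the path at B3LYP-D3(BJ)/def2-SVP in the gas phase. The other is a reaction energy of -36.0 kcal/mol in electronic energy between the minima at the two ends of the path at ωB97M-V/def2-TZVP//B3LYP-D3(BJ)/def2-SVP in the gas phase.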